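The case is drawn as `CC[C:5]#[N+:8][CH2-:7].C[C:9](C)=[CH:3]C(=O)C(F)(F)F>>CC[C:5]1=[N:8][CH2:7][C:9](C)(C)[C@@H:3]1C(=O)C(F)(F)F`. In `[CH2-:7][N+:8]#[C:5]CC` the chain runs from C7 through N8 to C5: C7 is a methylene end with a formal negative charge, N8 has a formal positive charge, and C5 carries an ethyl group. The alkene partner has two methyl groups on C9 and one hydrogen on C3. Two bonds form, C5-C3 and C7-C9, while C3-C9 drops to a single bond and C5-N8 drops from a triple to a double bond. The product contains a five-membered ring. One group differs between the two members: the trifluoroacetyl group in `C[C:9](C)=[CH:3]C(=O)C(F)(F)F` and the trifluoromethyl group in `C[C:9](C)=[CH:3]C(F)(F)F`. It stands directly on C3, an atom that gains a bond.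

The forecaster reasoned that the barrier would depend on how low the empty orbital of the alkene lies. It argued that the carbonyl of the trifluoroacetyl group would pull electron density out of C3 and lower that orbital sharply. To the forecaster, the trifluoromethyl group would withdraw only inductively through a saturated carbon. The forecaster expected the trifluoroacetyl member to have the lower barrier, and it guessed a definite size for the gap.

What follows is electronic energy at ωB97M-V/def2-TZVP on geometries from B3LYP-D3(BJ)/def2-SVP in the gas phase, with each barrier counted from the separated molecules, wherever nothing else is named. The blind forecast that the trifluoroacetyl member would have the lower barrier holds: the barrier in electronic energy above the separated molecules at ωB97M-V/def2-TZVP//B3LYP-D3(BJ)/def2-SVP in the gas phase for the trifluoromethyl member, 4.5 kcal/mol, is higher than that for the trifluoroacetyl member, -0.5 kcal/mol. Now the size of the gap: the blind forecast of 7.0 kcal/mol for the gap by which the trifluoroacetyl member would lie below the other, both barriers taken in electronic energy above the separated molecules at ωB97M-V/def2-TZVP//B3LYP-D3(BJ)/def2-SVP in the gas phase, came out 2.0 kcal/mol too large, which counts as a hit. In the calculation, the barrier in electronic energy above the separated molecules at ωB97M-V/def2-TZVP//B3LYP-D3(BJ)/def2-SVP in the gas phase of the trifluoroacetyl member lies 5.0 kcal/mol below that of the trifluoromethyl member.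

Attention passes to the two transition states. By bond order is meant the Wiberg bond order in the IAO basis, by charge the IAO charge, at B3LYP-D3(BJ)/def2-SVP. The transition state is early in both members. The transition state of the trifluoroacetyl member has the s-cis shape, with the carbonyl oxygen on the same side of its bond to C3 as the double bond C3-C9. The bond to ask about next is C5-C3, the one that forms on the substituted carbon, and then C7-C9. At the transition state of the trifluoroacetyl member, C5-C3 is less advanced than C7-C9. For the other member, C7-C9 and C5-C3 are about equally far along at the transition state of the trifluoromethyl member. The synchronicity at the transition state of the trifluoromethyl member, 0.92, is larger than that at the transition state of the trifluoroacetyl member, 0.57. The two members are about the same in the mean share of their change in bond order that the two forming bonds have made and the charge on C3, all at the transition state.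

At the far end of the step, the reaction energy in electronic energy between the separate, relaxed molecules of the two sides at ωB97M-V/def2-TZVP//B3LYP-D3(BJ)/def2-SVP in the gas phase for the trifluoromethyl member, -77.4 kcal/mol, is lower than that for the trifluoroacetyl member, -72.8 kcal/mol. Back at the transition states, the carbons of the forming ring carry charges of their own. The charge on C5 at the transition state of the trifluoromethyl member, 0.07 e, is more negative than that at the transition state of the trifluoroacetyl member, 0.11 e, and the charge on C9 at the transition state of the trifluoroacetyl member, 0.07 e, is more positive than that at the transition state of the trifluoromethyl member, 0.03 e. Does the charge on C9 at the transition state go along with the barrier here?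

In this pair the lower barrier in electronic energy above the separated molecules at ωB97M-V/def2-TZVP//B3LYP-D3(BJ)/def2-SVP in the gas phase goes with the more positive charge on C9 at the transition state.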